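Question: what barrier and what reaction energy does the step `COc1ccc([C:1]#[CH:8])cc1.C1CO[BH:5]O1>>COc1ccc(/[CH:1]=[CH:8]/[B:5]2OCCO2)cc1` show at each of six levels of theory?

C8-B5 and C1-H5 have to form, and B5-H5 has to break. On the left, C8 is the end carbon of the alkyne and carries its one hydrogen, while C1 carries the aromatic ring with the methoxy group. C8-C1 is drawn triple on the left and double on the right. The boron stands in a ring of five atoms, with two oxygens and two carbons beside it, and that ring appears unchanged in the product, now joined to C8 through the boron. The hydrogen that leaves the boron ends up on C1.

The step drawn here, read from left to right, is a hydroboration of an alkyne by a free monomeric borane, boron and hydrogen adding to one side over four centres.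

The saddle point and the minima on both sides were optimised at B3LYP-D3(BJ)/def2-SVP, in the gas phase, and each other level here is a single point on those structures. Three things are open. How high is the saddle point above the separated molecules at each level? What reaction energy belongs to each? And how far does each barrier stand from the one at the level of the optimisation?

Unless something else is named, an energy here is an electronic energy at B3LYP-D3(BJ)/def2-SVP in the gas phase and a barrier is counted from the separated molecules.

The level of the optimisation itself comes first, and the saddle point there stands at a 32.0 kcal/mol barrier at B3LYP-D3(BJ)/def2-SVP in the gas phase, in electronic energy, above the separated molecules. Between the two ends of the step lies a -54.1 kcal/mol reaction energy at B3LYP-D3(BJ)/def2-SVP in the gas phase, in electronic energy, between the separate, relaxed molecules of the two sides.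

Two further levels carry the name of the same functional, and they are the natural next stops. The first of the pair brings a 39.4 kcal/mol barrier at B3LYP/6-31G(d)//B3LYP-D3(BJ)/def2-SVP in the gas phase, in electronic energy, above the separated molecules. The two ends of the step are then separated by a -49.6 kcal/mol reaction energy at B3LYP/6-31G(d)//B3LYP-D3(BJ)/def2-SVP in the gas phase, in electronic energy, between the separate, relaxed molecules of the two sides. What is the shift for this barrier? With B3LYP-D3(BJ)/def2-SVP as the reference, B3LYP/6-31G(d)//B3LYP-D3(BJ)/def2-SVP gives a barrier, counted from the separated molecules, that is 7.4 kcal/mol higher, in electronic energy in the gas phase.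

The second of the pair differs from the level of the optimisation in the basis set alone. Here the calculation arrives at a 36.9 kcal/mol barrier at B3LYP-D3(BJ)/def2-TZVP//B3LYP-D3(BJ)/def2-SVP in the gas phase, in electronic energy, above the separated molecules. The step as a whole comes to a -49.4 kcal/mol reaction energy at B3LYP-D3(BJ)/def2-TZVP//B3LYP-D3(BJ)/def2-SVP in the gas phase, in electronic energy, between the separate, relaxed molecules of the two sides. Its shift can be read against the same reference: with B3LYP-D3(BJ)/def2-SVP as the reference, B3LYP-D3(BJ)/def2-TZVP//B3LYP-D3(BJ)/def2-SVP gives a barrier, counted from the separated molecules, that is 4.9 kcal/mol higher, in electronic energy in the gas phase.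

Now the name of the functional changes too. The saddle point stands at a 35.1 kcal/mol barrier at M06-2X/def2-TZVP//B3LYP-D3(BJ)/def2-SVP in the gas phase, in electronic energy, above the separated molecules. For the whole step there is a -48.2 kcal/mol reaction energy at M06-2X/def2-TZVP//B3LYP-D3(BJ)/def2-SVP in the gas phase, in electronic energy, between the separate, relaxed molecules of the two sides. As for the shift, with B3LYP-D3(BJ)/def2-SVP as the reference, M06-2X/def2-TZVP//B3LYP-D3(BJ)/def2-SVP gives a barrier, counted from the separated molecules, that is 3.1 kcal/mol higher, in electronic energy in the gas phase.

The same basis set serves a further functional. This level yields a 29.5 kcal/mol barrier at PBE0-D3(BJ)/def2-TZVP//B3LYP-D3(BJ)/def2-SVP in the gas phase, in electronic energy, above the separated molecules. Beside it stands a -54.5 kcal/mol reaction energy at PBE0-D3(BJ)/def2-TZVP//B3LYP-D3(BJ)/def2-SVP in the gas phase, in electronic energy, between the separate, relaxed molecules of the two sides. In this case the shift runs the other way: with B3LYP-D3(BJ)/def2-SVP as the reference, PBE0-D3(BJ)/def2-TZVP//B3LYP-D3(BJ)/def2-SVP gives a barrier, counted from the separated molecules, that is 2.5 kcal/mol lower, in electronic energy in the gas phase.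

Last comes a level where both the functional and the basis set carry names of their own. The saddle point is found at a 34.6 kcal/mol barrier at ωB97X-D/6-311+G(d,p)//B3LYP-D3(BJ)/def2-SVP in the gas phase, in electronic energy, above the separated molecules. The step ends with a -51.8 kcal/mol reaction energy at ωB97X-D/6-311+G(d,p)//B3LYP-D3(BJ)/def2-SVP in the gas phase, in electronic energy, between the separate, relaxed molecules of the two sides. The remaining shift completes the answer: with B3LYP-D3(BJ)/def2-SVP as the reference, ωB97X-D/6-311+G(d,p)//B3LYP-D3(BJ)/def2-SVP gives a barrier, counted from the separated molecules, that is 2.6 kcal/mol higher, in electronic energy in the gas phase.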